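Take the reaction as drawn, `C[C:8](Cl)=[C:4]=O.CC(C)[CH:7]=[C:6]=O>>CC(C)[C@H:7]1[C:4](=O)[C@@:8](C)(Cl)[C:6]1=O`, and read off what sits at the reacting atoms. What does C8 carry? It bears a methyl group and a chlorine, and it is doubly bonded to C4, the carbon of one ketene, `C[C:8](Cl)=[C:4]=O`, that holds the oxygen. In the other ketene, `CC(C)[CH:7]=[C:6]=O`, C7 bears an isopropyl group and one hydrogen, and it is doubly bonded to C6, the carbon that holds the oxygen there.

The step drawn here, read from left to right, is a [2+2] cycloaddition of two ketenes to a cyclobutane-1,3-dione.

Which bonds change, then? The atoms pair crosswise: C8-C6 forms, and C4-C7 forms. C8-C4 drops to a single bond, and C7-C6 drops to a single bond. What is new in the product, `CC(C)[C@H:7]1[C:4](=O)[C@@:8](C)(Cl)[C:6]1=O`? You now have a four-membered carbon ring. C4 and C6 stand opposite each other in it as ketone carbons, and C7 and C8 are now saturated stereocentres.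

Geometries from B3LYP-D3(BJ)/def2-SVP; on them electronic energies in the gas phase, barriers from the separated molecules.

Between B3LYP/def2-SVP and B3LYP-D3(BJ)/def2-SVP this step's barrier moves by -6.4 kcal/mol: from 21.3 kcal/mol to 14.9 kcal/mol.

Eight of ten of the 50 steps of its class computed alike show a move between -8.0 kcal/mol and -5.1 kcal/mol, with a median of -6.7 kcal/mol: this step lies inside that span.

What carries over to a next step computed alike is the barrier at B3LYP/def2-SVP plus the class's median, with an allowance of 1.6 kcal/mol, as an estimate of the barrier at B3LYP-D3(BJ)/def2-SVP: in the class itself that held for eight of ten or more of the steps.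

With nothing added this step's barriers at B3LYP/def2-SVP and at B3LYP-D3(BJ)/def2-SVP lie 6.4 kcal/mol apart; the sum with the median, 14.6 kcal/mol, is 0.3 kcal/mol off, within the allowance.

This step is itself among the 50 steps counted.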